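What stands at the reactant end of the path, where every bond is still as drawn? Two separate molecules. One is the pyrone `O=c1o[cH:8][cH:1][cH:6][cH:5]1`, a six-membered ring of five carbons and one oxygen. The other is the alkene `COC[C:3](C(=O)OC)=[CH2:2]`.

What do they become? One molecule, `COC[C@:3]1(C(=O)OC)[C@@H:5]2C(=O)O[C@@H:8]([CH:1]=[CH:6]2)[CH2:2]1`.

The step drawn here, read from left to right, is a Diels-Alder reaction of a 2-pyrone with an alkene.

Which atoms of the pyrone take part? Reading round the ring from the oxygen, the atoms run C8, C1, C6, C5, and then comes the carbonyl carbon, which closes back onto the ring oxygen. As drawn, C8 and C1 share a double bond, and so do C5 and C6. The two ends of this stretch of four carbons are C8 and C5.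

Which new bonds join the two molecules? The alkene offers C3 and C2, the two atoms of its double bond, and the product shows how they pair with the ends of the pyrone stretch. C5-C3 forms. C8-C2 forms. Those are the two new bonds, and a new ring closes through them.

What happens to the double bonds of the reactants? C3-C2 drops to a single bond. C5-C6 drops to a single bond. C1-C8 drops to a single bond. Between them lies C6-C1, which rises to a double bond. No bond breaks in this step: these four keep their atoms and change their order.

What sits on the reacting atoms? C3 bears two groups, a methoxymethyl group and a methyl ester group. C2 is a methylene end with its two hydrogens. C5 carries one hydrogen and is bonded to the ring carbonyl carbon. C8 carries one hydrogen and is bonded to the ring oxygen. C1 and C6 carry one hydrogen each.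

Which atoms stay outside the change? The ring carbonyl carbon keeps its bond to C5, and the ring oxygen keeps its bond to C8. The methoxymethyl group and the methyl ester group stay on C3 from one end of the path to the other.

What does the product look like around these atoms? C3 ends with four carbon neighbours: C2, C5, the methoxymethyl carbon and the ester carbon. C5 and C8 are bridgeheads, linked by three bridges of two atoms each: C6 with C1, now joined by the double bond; C3 with C2; and the carbonyl carbon with the ring oxygen.

Counted from the complex of the two partners, the energies are electronic, at B3LYP-D3(BJ)/def2-SVP in the gas phase; how far a bond has come is measured by the share made of its change in Wiberg bond order from end to end of the path. The barrier comes to 21.2 kcal/mol, the reaction energy to -15.0 kcal/mol. The saddle point in numbers: C5-C3 2.49 Å (bond order 0.25) and C8-C2 1.98 Å (bond order 0.51). The 32 steps of its class, computed alike, have a median of 40% for how far the two forming bonds have come at the saddle point, and eight of ten lie between 37% and 42%; here it is 39% on the mean: this step lies inside that span. These steps split at their median reaction energy, -13.6 kcal/mol: the more downhill half has its saddle points at a median of 40%, the other half at 42%: in this class the bonds have come less far at the saddle points of the more downhill steps; this step is of the more downhill half. Three classes, computed alike and ordered by their median reaction energies, each with that median and, behind it, the median of how far the bonds have come at its saddle points: 153 steps of the kind a 1,3-dipolar cycloaddition of an azide to an alkyne: -66.5 kcal/mol, 22%; this step's own class, 32 steps: -13.6 kcal/mol, 40%; 215 steps of the kind a loss of dinitrogen from a 2,5-disubstituted tetrazole to a nitrile imine: +18.9 kcal/mol, 68%. Within 3 points of the median of this step's class: there lie eight of ten or more of its steps, and so much a next step of the class has to allow for; less far the more downhill that next step is. This step's reaction energy is better taken from ωB97M-V/def2-TZVP, which on the same geometries gives -22.1 kcal/mol. At ωB97M-V/def2-TZVP the median reaction energy for this step's class would be about -21 kcal/mol in place of -13.6 kcal/mol.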